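In `COC(=O)[C:4](C#N)=[N+:1]=[N-:6].C[C:8]#[C:7]Br>>COC(=O)[C@:4]1(C#N)[N:1]=[N:6][C:7](Br)=[C:8]1C`, two bonds have to be made, C4-C8 and N6-C7, and none has to be broken outright. As drawn, from left to right, this step is a 1,3-dipolar cycloaddition of a diazo compound to an alkyne.

What are the two molecules? The diazo compound is built on a chain of three atoms, C4, N1 and N6. C4 is double-bonded to N1 and N1 is double-bonded to N6; as drawn, N1 carries the positive formal charge and N6 the negative one. C4 also bears a methyl ester group, joined through its carbonyl carbon, and a cyano group, and it has no hydrogen. The alkyne has its triple bond between C7 and C8. C7 bears a bromine atom and C8 a methyl group.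

Which end of the chain joins which alkyne carbon? C4, the carbon end, joins C8, the carbon with the methyl group. N6, the nitrogen end, joins C7, the carbon with the bromine atom.

What becomes of the bonds already present? C4-N1 drops to a single bond. C8-C7 drops to a double bond. N1-N6 is drawn as a double bond on both sides of the arrow, and the product carries no formal charge on N1 or N6.

What is new in the product? It holds a ring of five atoms: C4, N1, N6, C7 and C8. C4 is now a ring carbon with four single bonds, to N1, to C8, to the ester group and to the cyano group, and it is drawn as a stereocentre with one configuration. C7 and C8 are joined in the ring, with the bromine atom on C7 and the methyl group on C8.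

Electronic energies in the gas phase, barriers from the separated molecules; both levels on geometries from B3LYP-D3(BJ)/def2-SVP. This step's barrier reads 25.0 kcal/mol at M06-2X/def2-TZVP and 22.5 kcal/mol at ωB97M-V/def2-TZVP, a move by -2.5 kcal/mol. Of its class 226 steps are computed alike: for them that move has a median of -1.9 kcal/mol, and eight of ten lie between -2.4 kcal/mol and -1.4 kcal/mol: this step lies under the lower end of that span. The barrier at M06-2X/def2-TZVP with the class's median added came within 0.5 kcal/mol of the barrier at ωB97M-V/def2-TZVP in eight of ten or more of these steps: allow for as much on a next step of the class. For this step the sum is 23.1 kcal/mol and the barrier at ωB97M-V/def2-TZVP 22.5 kcal/mol: 0.6 kcal/mol apart, outside the allowance; without the median added the miss is 2.5 kcal/mol; this step is itself among the 226 steps counted.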